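Which bonds have to be made and broken in `C[S@:7](=[O:4])[C:1](C)(C)[CH2:8]c1cccnc1>>C[S:7][OH:4].C[C:1](C)=[CH:8]c1cccnc1`? H8-O4 has to form, while H8-C8 and C1-S7 have to break.

The step drawn here, read from left to right, is a sulfoxide syn elimination.

What surrounds these atoms in the reactant? In `C[S@:7](=[O:4])[C:1](C)(C)[CH2:8]c1cccnc1`, S7 carries a methyl group, C1 and a doubly bonded O4, and it is drawn with a defined configuration. C1 bears two methyl groups besides S7 and C8. C8 is a methylene carbon: it holds H8, one further hydrogen and a pyridine ring, attached through a ring carbon with one other ring carbon between it and the ring nitrogen. Along the drawn bonds, the path from O4 to H8 runs through S7, C1 and C8.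

What stands on the product side? There are two separate molecules. In `C[S:7][OH:4]`, a small sulfur compound, S7 bears a methyl group and O4, and O4 bears the former H8. In `C[C:1](C)=[CH:8]c1cccnc1`, an alkene, C1 bears two methyl groups, and C8 bears one hydrogen and the pyridine ring.

How do the atoms get from one side to the other? H8 passes from C8 to O4. S7 leaves C1 and takes O4 with it. C8-C1 rises to a double bond. The sulfur-oxygen bond is drawn double in the reactant and single in the product.

Each reaction energy is taken between the separate, relaxed molecules of the two sides; one set of geometries, optimised at B3LYP-D3(BJ)/def2-SVP, serves both levels; the comparison is of electronic energies in the gas phase. The reaction energy of this step is 0.1 kcal/mol at B3LYP/def2-SVP, 10.7 kcal/mol at B3LYP-D3(BJ)/def2-SVP: the reaction energy shifts by +10.6 kcal/mol. Within the class, over 121 counted steps, the median shift is +8.4 kcal/mol, with eight of ten between +6.2 kcal/mol and +11.4 kcal/mol; this step, not one of those counted, lies inside that span. For a further step in this class, the estimate of the reaction energy at B3LYP-D3(BJ)/def2-SVP is the value at B3LYP/def2-SVP plus 8.4 kcal/mol, allowing 3.0 kcal/mol, that span's farthest reach from its median; it is the shift's spread that the margin measures: how near either level comes to the true value is another matter. On this step: 0.1 kcal/mol plus 8.4 kcal/mol gives 8.5 kcal/mol, where B3LYP-D3(BJ)/def2-SVP gives 10.7 kcal/mol; the difference, 2.2 kcal/mol, is inside the margin; without the median shift the two values lie 10.6 kcal/mol apart.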